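Drawn as a ring, the ethoxycarbonyl member is `CCOC(=O)[C:5]1=[CH:4][C:2](C)(C)[S:3][CH:9]=[CH:7]1` and the 3,5-difluorophenyl member is `C[C:2]1(C)[CH:4]=[C:5](c2cc(F)cc(F)c2)[CH:7]=[CH:9][S:3]1`. In both, C2 carries two methyl groups and stands between S3 and C4, while C9 joins S3 to C7. The ring has six atoms. The group that differs sits on C5, two bonds away from C2 and outside the bond that breaks.

What happens to the ring? The step as drawn is `CCOC(=O)[C:5]1=[CH:4][C:2](C)(C)[S:3][CH:9]=[CH:7]1>>CCOC(=O)/[C:5]([CH:4]=[C:2](C)C)=[CH:7]/[CH:9]=[S:3]`. S3-C2 breaks and the ring opens to a chain. C2-C4 rises to a double bond, C4-C5 drops to a single bond, C5-C7 rises to a double bond, C7-C9 drops to a single bond and S3-C9 rises to a double bond.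

What might the group on C5 do? The forecaster reasoned that breaking S3-C2 should leave S3 negative and C2 positive. It reasoned that the positive character would be relayed along the chain to C5. The forecaster expected an ester group there to raise the energy of the transition state relative to the closed ring. It thought the difluorinated aryl ring could spread that positive character, and that it would pull less density out of the chain than the ester. It expected the 3,5-difluorophenyl member to have the lower barrier and guessed a size for the gap.

The level is ωB97M-V/def2-TZVP//B3LYP-D3(BJ)/def2-SVP in the gas phase and the energies are given in electronic energy, unless something else is named; a barrier is counted from the reactant at its lowest located minimum. The blind forecast that the 3,5-difluorophenyl member would have the lower barrier holds: the barrier in electronic energy above the reactant at its lowest located minimum at ωB97M-V/def2-TZVP//B3LYP-D3(BJ)/def2-SVP in the gas phase for the ethoxycarbonyl member, 32.3 kcal/mol, is higher than that for the 3,5-difluorophenyl member, 30.2 kcal/mol. As for the size of the difference, the barrier in electronic energy above the reactant at its lowest located minimum at ωB97M-V/def2-TZVP//B3LYP-D3(BJ)/def2-SVP in the gas phase of the ethoxycarbonyl member lies 2.1 kcal/mol above that of the 3,5-difluorophenyl member. The blind forecast of 1.5 kcal/mol for the gap by which the 3,5-difluorophenyl member would lie below the other, both barriers taken in electronic energy above the reactant at its lowest located minimum at ωB97M-V/def2-TZVP//B3LYP-D3(BJ)/def2-SVP in the gas phase, came out 0.6 kcal/mol too small, which counts as a hit.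

What does each transition state look like at the bond that breaks? The charges are IAO charges and the bond orders are of Wiberg's kind, in the IAO basis, at B3LYP-D3(BJ)/def2-SVP. For S3-C2 and its two atoms, the two members are about the same in the S3-C2 distance, the charge on S3 and the charge on C2, all at the transition state.

Where on the path does each saddle point stand? The transition state is late in both members.

Where does the step end? Both members finish as an open chain with a double bond at S3-C9. The reaction energy in electronic energy between the reactant and the product, each at its lowest located minimum at ωB97M-V/def2-TZVP//B3LYP-D3(BJ)/def2-SVP in the gas phase for the 3,5-difluorophenyl member, 18.0 kcal/mol, is lower than that for the ethoxycarbonyl member, 20.8 kcal/mol.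

What do the two barriers come to at the level of the geometries? The barrier in electronic energy above the reactant at its lowest located minimum at B3LYP-D3(BJ)/def2-SVP in the gas phase for the 3,5-difluorophenyl member, 21.6 kcal/mol, is lower than that for the ethoxycarbonyl member, 23.7 kcal/mol.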